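`CS[C:4](=[S:6])[O:2][c:7]1cccc(Cl)c1`

C7-S6 has to form and C7-O2 has to break, as drawn in `CS[C:4](=[S:6])[O:2][c:7]1cccc(Cl)c1>>CS[C:4]([S:6][c:7]1cccc(Cl)c1)=[O:2]`. The step drawn here, read from left to right, is a 1,3 shift of an aryl group from oxygen to sulfur in O-aryl thiono compounds. Reading the drawing: C7 is a ring carbon, and the chlorine sits meta to it on that ring. On the left C7 is bonded to O2, on the right to S6. C4 holds O2, S6 and the sulfur of the methylthio group on both sides of the arrow, and only the double bond changes place: O2-C4 rises to a double bond and C4-S6 drops to a single bond. So the ring carbon has to travel from one end of this three-atom unit to the other.

Open points for me. How long are the two bonds at C7 at the saddle point? How far has each one come, and does one of them run ahead? Where does the saddle point lie between the two ends? What does it cost, and where does the step finish?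

Geometry comes next. The optimised saddle point has lengths of 2.31 Å for C7-S6 and 1.86 Å for C7-O2 at the transition state. For scale, the breaking bond starts from a C7-O2 distance of 1.39 Å at the reactant end of the path, and the forming bond ends at a C7-S6 distance of 1.78 Å at the product end of the path.

Now progress. Bond orders are Wiberg bond orders in the IAO basis and charges are IAO charges, at B3LYP-D3(BJ)/def2-SVP. The saddle point carries C7-S6 with a bond order of 0.53 at the transition state and C7-O2 with a bond order of 0.43. C7-S6 has made 51% of its change in bond order, and C7-O2 has made 55% of its change in bond order. At the transition state, C7-O2 and C7-S6 are about equally far along, and the calculation assigns a synchronicity of 0.97 at the transition state. Within the three-atom unit, the same structure has O2-C4 with a bond order of 1.42 at the transition state and C4-S6 with a bond order of 1.32. This is a central transition state, and along the path the bonds change in one stage.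

Which atoms does the charge shift touch as the ring carbon crosses over? O2 carries -0.29 e on O2 at the reactant end of the path, then -0.37 e on O2 at the transition state. S6 carries -0.15 e on S6 at the reactant end of the path, then -0.04 e on S6 at the transition state. C7 itself carries 0.20 e on C7 at the reactant end of the path, then 0.17 e on C7 at the transition state.

Now the cost. Energies are given in electronic energy at ωB97M-V/def2-TZVP//B3LYP-D3(BJ)/def2-SVP in the gas phase and a barrier is counted from the reactant at its lowest located minimum, unless something else is named. How much does the height depend on the functional? In the calculation, the barrier in electronic energy above the reactant at its lowest located minimum in the gas phase, always with the saddle point and the minima on both sides as optimised at B3LYP-D3(BJ)/def2-SVP, comes to 39.9 kcal/mol at B3LYP-D3(BJ)/def2-SVP, 39.0 kcal/mol at B3LYP-D3(BJ)/6-31G(d), 43.0 kcal/mol at M06-2X/6-311+G(d,p), 43.9 kcal/mol at ωB97X-D/def2-SVP and 41.1 kcal/mol at ωB97M-V/def2-TZVP. Does a continuum around the molecule shift it? Here, going from the gas phase to the SMD (solvation model based on density) continuum model of toluene at B3LYP-D3(BJ)/def2-SVP, in electronic energy, moves the barrier, counted from the reactant at its lowest located minimum, by 0.5 kcal/mol: the two values count as about the same.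

Last open point: the end of the step. The path finishes with a -14.8 kcal/mol reaction energy at ωB97M-V/def2-TZVP//B3LYP-D3(BJ)/def2-SVP in the gas phase, in electronic energy, between the reactant and the product, each at its lowest located minimum.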